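`C/[N+:5]([CH2-:1])=[CH:7]/[C:9](C)=[O:3].CO[C:10]#[CH:4]`

The bonds we have to make are C7-C4 and C1-C10, in the acetyl member `C/[N+:5]([CH2-:1])=[CH:7]/[C:9](C)=[O:3].CO[C:10]#[CH:4]>>CO[C:10]1=[CH:4][C@H:7]([C:9](C)=[O:3])[N:5](C)[CH2:1]1` and in the hydrogen member `C[N+:5](=[CH2:7])[CH2-:1].CO[C:10]#[CH:4]>>CO[C:10]1=[CH:4][CH2:7][N:5](C)[CH2:1]1`. No bond is drawn as breaking, the double bond N5-C7 becomes a single bond, and the triple bond C4-C10 of `C#COC` ends as a double bond in the ring.

Now let us look at what differs. The one change sits on C7: an acetyl group in `[CH2-:1]/[N+:5](C)=[CH:7]\[C:9](C)=[O:3]`, a hydrogen in `[CH2:7]=[N+:5]([CH2-:1])C`. C7 is itself a reacting atom, the one that gains the new bond to C4, and the acetyl carbon C9 stands next to it. Everything else on the board is shared, the methyl group on N5 and the methoxy group on C10 included.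

We put three questions up. What does a group on a reacting carbon do to the barrier? Does the change show at the new bond on C7, or at the new bond on C1? And what becomes of the charge on those two carbons?

We start with the barrier. The setting, unless another is named: electronic energy, ωB97M-V/def2-TZVP//B3LYP-D3(BJ)/def2-SVP, the gas phase, with a barrier measured from the separated molecules. In the calculation, from the hydrogen member to the acetyl member the barrier in electronic energy above the separated molecules at ωB97M-V/def2-TZVP//B3LYP-D3(BJ)/def2-SVP in the gas phase goes up by 6.4 kcal/mol, from -0.7 kcal/mol to 5.7 kcal/mol. Beside that pair we set a second one: the barrier in electronic energy above the separated molecules at B3LYP-D3(BJ)/def2-SVP in the gas phase for the hydrogen member, -2.5 kcal/mol, is lower than that for the acetyl member, 2.7 kcal/mol.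

Next we draw the two transition states side by side and go through them bond by bond. The charges are IAO charges and the bond orders are of Wiberg's kind, in the IAO basis, at B3LYP-D3(BJ)/def2-SVP. The transition state is early in both members.

The group sits on C7. The bond to ask about next is C7-C4. The two members are about the same in the share of its change in bond order that C7-C4 has made and the charge on C10, all at the transition state.

That leaves the other new bond, where N5 separates C1 from C7. How far has C1-C10 come in each member? The share of its change in bond order that C1-C10 has made at the transition state of the hydrogen member, 14%, is smaller than that at the transition state of the acetyl member, 26%. Inside the hydrogen member we can line up the two new bonds: C1-C10 and C7-C4 are about equally far along at the transition state of the hydrogen member.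

Two carbons flank N5 in both reactants, and each of them takes a new bond. We read them at the saddle points, C7 and then C1: the charge on C7 at the transition state of the acetyl member, -0.19 e, is more positive than that at the transition state of the hydrogen member, -0.33 e, and the charge on C1 at the transition state of the acetyl member, -0.21 e, is more positive than that at the transition state of the hydrogen member, -0.32 e.

Where does the step end? Both drawings close a ring of five atoms, C1, N5, C7, C4 and C10, with C4-C10 as its double bond. For the two products, the reaction energy in electronic energy between the separate, relaxed molecules of the two sides at ωB97M-V/def2-TZVP//B3LYP-D3(BJ)/def2-SVP in the gas phase for the hydrogen member, -97.9 kcal/mol, is lower than that for the acetyl member, -82.5 kcal/mol.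

Does the share of C1-C10 go along with the barrier in this pair?

In this pair the lower barrier in electronic energy above the separated molecules at ωB97M-V/def2-TZVP//B3LYP-D3(BJ)/def2-SVP in the gas phase goes with the smaller share of its change in bond order that C1-C10 has made at the transition state.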